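As a bench chemist I look first at the groups around the reacting atoms, and here they can be read straight off `CC[C+]([CH:7]=[CH2:9])/[CH:3]=[CH:2]/Cl>>CCC1=[CH:3][C@@H:2](Cl)[CH2:9][CH+:7]1`. As drawn, from left to right, this step is a 4 pi electrocyclic ring closure of a pentadienyl cation.

C2 carries a chlorine and one hydrogen. C9 is a methylene end with two hydrogens and no other group. These are the two carbons that meet. Next to C2 stands C3, with one hydrogen; next to C9 stands C7, also with one hydrogen. C3 and C7 both hang on the central carbon, which bears the formal positive charge in the drawing and also holds an ethyl group. The cation therefore has two arms on one carbon: a vinyl arm made of C7 and C9, and a chlorovinyl arm made of C3 and C2. The ethyl group sits at the centre of the chain, two bonds from either reacting end. Across the double bond of the chlorine-bearing arm, the chlorine is drawn trans to the central carbon. The chain runs over five carbons, from C9 through C7, the central carbon and C3 to C2.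

In the step, the C9-C2 bond forms. The C9-C7 double bond drops to a single bond, and the C3-C2 double bond drops to a single bond. The product has a new five-membered carbon ring, closed by the C9-C2 bond. C9 is now a ring methylene, and C2 is a stereocentre bearing chlorine and hydrogen, drawn as one configuration. The ethyl-bearing carbon has a double bond to C3, and the positive charge is drawn on C7.

Counted from the reactant at its lowest located minimum: electronic energies, gas phase, geometries from B3LYP-D3(BJ)/def2-SVP throughout. This step's barrier is 14.9 kcal/mol at B3LYP/def2-SVP and 14.2 kcal/mol at B3LYP-D3(BJ)/def2-SVP: it moves by -0.7 kcal/mol. The 188 steps of its class computed alike show -1.3 kcal/mol in the median for that change, eight of ten between -2.4 kcal/mol and -0.2 kcal/mol: this step lies inside that span. A next step of this class computed alike: its barrier at B3LYP/def2-SVP plus the class's median, give or take 1.1 kcal/mol, is what to expect at B3LYP-D3(BJ)/def2-SVP: it held in eight of ten or more of these steps. This step's own sum, 13.6 kcal/mol, misses its barrier at B3LYP-D3(BJ)/def2-SVP by 0.6 kcal/mol: within the allowance; without the median added the miss is 0.7 kcal/mol; this step is one of the 188 steps counted.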